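Notes to self on this step, structures before anything else. In `C[CH:4](C)[CH:9]=O` C9 is the aldehyde carbon: it carries the oxygen and a hydrogen, and its one carbon neighbour is C4. C4 carries two methyl groups and a hydrogen. In `N/[CH:6]=[CH:1]\N` C1 and C6 are joined by a double bond, and each of them carries one amino group and one hydrogen. The reaction as drawn: `C[CH:4](C)[CH:9]=O.N/[CH:6]=[CH:1]\N>>C[CH:4](C)[C@H:6](N)[C@H:1](N)[CH:9]=O`.

Reading across the arrow, C4 ends up bonded to C6 and C9 ends up bonded to C1, so the two alkene carbons now stand between C4 and C9. Two bonds form, C4-C6 and C9-C1. One bond breaks, C4-C9. The C1-C6 double bond drops to a single bond. The amino groups stay on C1 and C6, and C9 keeps its oxygen and its hydrogen as drawn. The carbon chain of the product runs C4, C6, C1, C9, with stereocentres drawn at C6 and C1. At the transition state the reacting atoms form a ring of four atoms. A note on vocabulary for later: charges are IAO charges and bond orders are Wiberg bond orders in the IAO basis.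

What would one guess from the structures alone? The forecaster reasoned that a four-centre rearrangement like this would have no low-energy pathway. It expected poor orbital overlap in the four-membered arrangement, and it thought the strong C4-C9 bond would have to be almost entirely broken at the transition state. From the amino groups on C1 and C6 one would expect a nucleophilic double bond, and one would expect the carbonyl carbon C9 to be the best electrophile on offer. The forecaster reasoned that C1 should attack C9 as the first motion. It expected the C4-C9 bond to stretch and break only once that contact was substantially made, and it expected C4 to be delivered onto C6 at that stage. The forecaster pictured a path in two stages: an addition phase and then an alkyl shift phase. The forecaster reasoned that the transition state should be late because the heavy work of cleaving C4-C9 would come once the first bond was largely formed.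

Now to the calculation. Barriers are counted from the complex of the two partners; unless something else is named they are given in electronic energy, in the gas phase, at B3LYP-D3(BJ)/def2-SVP.

The thing to watch is the distance across each of the three bonds that form or break, and the bond order of each. Take a point on the climb. At 26% of the stretch of the path in which the bonds change the electronic energy at B3LYP-D3(BJ)/def2-SVP in the gas phase is 32.1 kcal/mol above the complex of the two partners, with C4-C6 at 2.77 Å (bond order 0.00), C9-C1 at 1.90 Å (0.45), C4-C9 at 1.61 Å (0.92).

Next comes the top of the path. Where does it lie? The transition state comes at 54% of the stretch of the path in which the bonds change. How high is it? The calculation finds a barrier in electronic energy above the complex of the two partners at B3LYP-D3(BJ)/def2-SVP in the gas phase that comes to 52.2 kcal/mol. Beside it stands a barrier in electronic energy above the complex of the two partners at ωB97M-V/def2-TZVP//B3LYP-D3(BJ)/def2-SVP in the gas phase that comes to 56.3 kcal/mol. On the height of the climb, the blind forecast of 55.0 kcal/mol for the barrier in electronic energy above the complex of the two partners at B3LYP-D3(BJ)/def2-SVP in the gas phase was 2.8 kcal/mol too high. The blind forecast that the transition state would be late does not hold: judged by how far the bond changes have come, the transition state is central.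

Each bond's midpoint is worth writing down next. C9-C1 reaches half of its change at 29% of the stretch of the path in which the bonds change, C4-C9 reaches half of its change at 55% of that stretch, and C4-C6 reaches half of its change at 71% of that stretch. So C4-C9 is less broken at the transition state than the forecaster expected. At the top of the path, which bond has gone furthest? C9-C1 is further along than C4-C6 at the transition state, and C9-C1 is further along than C4-C9 at the transition state. As for the sequence, the blind forecast that C9-C1 would change before C4-C9 along the path holds: along the path C9-C1 changes before C4-C9. The forecast that the path would run in two stages does not hold: along the path the bonds change in one stage.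

Beyond the top, the same three bonds are the thing to read again, at the last point of the stretch. At 99% of the stretch of the path in which the bonds change the electronic energy at B3LYP-D3(BJ)/def2-SVP in the gas phase is 16.2 kcal/mol above the complex of the two partners, with C4-C6 at 1.83 Å (bond order 0.85), C9-C1 at 1.51 Å (0.97), C4-C9 at 2.49 Å (0.03). The point at 99% of that stretch is not the path's end: its energy stands 25.6 kcal/mol above the minimum at the product end of the path. The calculation gives a -9.4 kcal/mol reaction energy in electronic energy between the minima at the two ends of the path at B3LYP-D3(BJ)/def2-SVP in the gas phase.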